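Start with what is drawn. The reactant `COC/[CH:5]=[CH:2]/[CH2:3][O:4][C:8](C)=[CH2:1]` is an ether in which O4 links the methylene carbon C3 to C8. C8 carries a methyl group and a double bond to the methylene end C1. On the other side of O4, C3 is joined to C2, and C2 has a trans double bond to C5. C5 bears a methoxymethyl group. The atoms C1, C8, O4, C3, C2 and C5 can be laid out as a ring of six atoms, and that is the ring at the transition state, in the boat shape. In the product `COC[C@@H:5]([CH2:1][C:8](C)=[O:4])[CH:2]=[CH2:3]` the bond C1-C5 forms and O4-C3 breaks. C8-O4 rises to a double bond, giving a methyl ketone, and C3-C2 rises to a double bond, giving a vinyl group. C1-C8 drops to a single bond, and C2-C5 drops to a single bond. C5 becomes a stereocentre.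

The forecaster reasoned that the methyl group on C8 should ease the shift a little. It thought the methoxymethyl group would do next to nothing electronically but would add some cost in the boat. The forecaster expected the boat to lie above the chair by the usual eclipsing penalty, and it guessed the barrier by adding that penalty to its estimate for a chair. For the reaction energy the forecaster reasoned that a carbon-carbon pi bond and a carbon-oxygen single bond would be traded for a carbon-carbon single bond and a carbonyl group, which should release a good deal of energy.

A word on conventions comes ahead of any energy: the level is ωB97M-V/def2-TZVP//B3LYP-D3(BJ)/def2-SVP in the gas phase and the energies are given in electronic energy, unless something else is named; a barrier is counted from the reactant at its lowest located minimum. For the climb to the boat saddle point the calculation finds a barrier of 36.4 kcal/mol in electronic energy above the reactant at its lowest located minimum at ωB97M-V/def2-TZVP//B3LYP-D3(BJ)/def2-SVP in the gas phase. The blind forecast of 34.0 kcal/mol for the barrier in electronic energy above the reactant at its lowest located minimum at ωB97M-V/def2-TZVP//B3LYP-D3(BJ)/def2-SVP in the gas phase was 2.4 kcal/mol too low. The two sides of the equation are separated by a reaction energy in electronic energy between the separate, relaxed molecules of the two sides at ωB97M-V/def2-TZVP//B3LYP-D3(BJ)/def2-SVP in the gas phase that comes to -20.0 kcal/mol. On that quantity, the blind forecast of -20.0 kcal/mol for the reaction energy in electronic energy between the separate, relaxed molecules of the two sides at ωB97M-V/def2-TZVP//B3LYP-D3(BJ)/def2-SVP in the gas phase was exactly right, which counts as a hit.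

That barrier is one of several ways to quote the same saddle point. Zero-point energy is the vibrational energy that a molecule keeps even in its lowest vibrational state. With that term included, going from electronic energy to electronic energy with zero-point energy at B3LYP-D3(BJ)/def2-SVP in the gas phase lowers the barrier, counted from the reactant at its lowest located minimum, by 1.4 kcal/mol. As for the enthalpy, going from electronic energy to enthalpy at B3LYP-D3(BJ)/def2-SVP in the gas phase lowers the barrier, counted from the reactant at its lowest located minimum, by 1.7 kcal/mol. The harmonic free energy is the next way of counting: going from electronic energy to free energy (harmonic, 1 atm) at B3LYP-D3(BJ)/def2-SVP in the gas phase moves the barrier, counted from the reactant at its lowest located minimum, by 0.4 kcal/mol, which counts as about the same. Changing the standard state leaves a barrier of 36.0 kcal/mol in free energy (harmonic, 1 M) above the reactant at its lowest located minimum at ωB97M-V/def2-TZVP//B3LYP-D3(BJ)/def2-SVP in the gas phase. With the low modes treated after Grimme, the computed value is a barrier of 35.6 kcal/mol in free energy (low modes after Grimme, 1 atm) above the reactant at its lowest located minimum at ωB97M-V/def2-TZVP//B3LYP-D3(BJ)/def2-SVP in the gas phase.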